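What happens to the bonds in `[H]/N=[C:3](\N)[CH2:4][NH:6][N:8](C)C>>[NH:6]=[CH2:4].[H]/N=[C:3](\N)[N:8](C)C`, and how far does the barrier of this step depend on the kind of calculation?

Start with what has to be made and broken: N8-C3 forms, C4-C3 breaks, N8-N6 breaks, and C4-N6 rises to a double bond. Its class: steps of two public data sets, computed anew, in which bonds between the same elements form, break and change their order in the same pattern.

Now read the single reactant, `[H]/N=[C:3](\N)[CH2:4][NH:6][N:8](C)C`, along its chain. At one end stands C3, the central carbon of an amidine. It carries a double bond to an imine nitrogen, which bears one hydrogen, a single bond to an amino nitrogen, and a single bond to C4. C4 is a methylene carbon with two hydrogens, and its remaining bond goes to N6. N6 bears one hydrogen and is joined to N8, so the chain ends in a hydrazine unit. N8 carries two methyl groups. The reacting atoms are therefore four in a row: C3, C4, N6 and N8. The imine nitrogen, the amino nitrogen and the two methyl groups stand beside that row, and their bonds are absent from the list of changes.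

The new bond joins the two ends of the row, C3 and N8. At the saddle point the reacting atoms form a ring of four atoms. One molecule enters the step and two leave it. The first is `[CH2:4]=[NH:6]`, methanimine, with C4 and N6 joined by the new double bond. The second is `[H]/N=[C:3](\N)[N:8](C)C`, a guanidine: C3 now bears three nitrogens, and N8 with its two methyl groups stands where C4 stood.

Geometries from B3LYP-D3(BJ)/def2-SVP; on them electronic energies in the gas phase, barriers from the minimum at the reactant end of the path. 74.6 kcal/mol at M06-2X/def2-TZVP, 75.0 kcal/mol at ωB97M-V/def2-TZVP: this step's barrier moves by +0.4 kcal/mol between the two. For that change the class's median is -1.0 kcal/mol over 48 steps computed alike; eight of ten lie between -1.9 kcal/mol and 0.0 kcal/mol; this step lies over the upper end of that span. What to allow for on a next step of this class computed alike: 1.0 kcal/mol around the barrier at M06-2X/def2-TZVP with the class's median added, as in eight of ten or more of these steps. On this step itself 74.6 kcal/mol with the median added gives 73.6 kcal/mol, 1.4 kcal/mol from the 75.0 kcal/mol at ωB97M-V/def2-TZVP: outside that allowance; taken as it is, the barrier at M06-2X/def2-TZVP misses that at ωB97M-V/def2-TZVP by 0.4 kcal/mol; this step is itself among the 48 steps counted.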